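`[BH3-:5][NH3+:9].C[C:1](C)=[N:6]c1cccc(C#N)c1`

Two bonds have to form, H9-N6 and H5-C1, and two have to break, H9-N9 and B5-H5. The reaction as drawn is `[BH3-:5][NH3+:9].C[C:1](C)=[N:6]c1cccc(C#N)c1>>[BH2:5][NH2:9].C[CH:1](C)[NH:6]c1cccc(C#N)c1`. As drawn, from left to right, this step is a transfer of two hydrogens from an amine borane to an imine.

On the left stand two molecules. In the amine borane, B5 and N9 are joined to each other; B5 carries three hydrogens and a formal negative charge, and N9 carries three hydrogens and a formal positive charge. H5 is one of the hydrogens on B5, and H9 is one of those on N9. In the imine, C1 bears two methyl groups and is double-bonded to N6, and N6 bears a benzene ring with a cyano group in the meta position. H9 has to end on N6 and H5 on C1, so each end of the double bond takes up one hydrogen, and C1-N6 drops to a single bond. On the right, B5 and N9 keep two hydrogens each and their formal charges are gone. C1 now carries the former H5 beside its two methyl groups, N6 carries the former H9, and the ring with its cyano group is drawn unchanged.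

Throughout, the level is B3LYP-D3(BJ)/def2-SVP in the gas phase and the energies are given in electronic energy, unless something else is named; a barrier is counted from the complex of the two partners. Here, by bond order is meant the Wiberg bond order in the IAO basis, by charge the IAO charge. Where do H9 and H5 stand partway along the path? 24% into the stretch of the path in which the bonds change, the electronic energy at B3LYP-D3(BJ)/def2-SVP in the gas phase stands at 14.5 kcal/mol above the complex of the two partners; H9-N6 is 1.57 Å long (bond order 0.19), H5-C1 is 1.74 Å long (0.14), H9-N9 is 1.08 Å long (0.71), B5-H5 is 1.24 Å long (0.80).

Where does the transition state lie? The transition state lies at 37% of the stretch of the path in which the bonds change. Judged by how far the bond changes have come, the transition state is early. How high does the transition state stand? The calculation finds a barrier of 18.9 kcal/mol in electronic energy above the complex of the two partners at B3LYP-D3(BJ)/def2-SVP in the gas phase. Beside it stands a barrier of 23.3 kcal/mol in electronic energy above the complex of the two partners at ωB97M-V/def2-TZVP//B3LYP-D3(BJ)/def2-SVP in the gas phase.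

Do the two bonds being made, H9-N6 and H5-C1, change together or one after the other? Along the path H9-N6 and H5-C1 change together. And how far has each of the four bonds come at the transition state? At the transition state, H9-N6, H5-C1, H9-N9 and B5-H5 are about equally far along. The path has a single stage.

Next look at N9 and B5, the atoms that give up H9 and H5. 76% into the stretch of the path in which the bonds change, the electronic energy at B3LYP-D3(BJ)/def2-SVP in the gas phase stands at 4.1 kcal/mol below the complex of the two partners; H9-N6 is 1.02 Å long (bond order 0.85), H5-C1 is 1.12 Å long (0.80), H9-N9 is 1.98 Å long (0.05), B5-H5 is 1.72 Å long (0.12).

The point at 76% of that stretch is not the path's end: its energy stands 18.3 kcal/mol above the minimum at the product end of the path. The calculation gives a -22.4 kcal/mol reaction energy in electronic energy between the minima at the two ends of the path at B3LYP-D3(BJ)/def2-SVP in the gas phase.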